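Question: for the cycloaddition `CS/[CH:8]=[CH:6]/[CH:9]=[CH2:7].C=CC(=O)[CH:1]=[CH2:3]>>C=CC(=O)[C@@H:1]1[C@H:8](SC)[CH:6]=[CH:9][CH2:7][CH2:3]1`, how high is the barrier at the level of the geometry, and what do the other levels give for the same step?

Answer. Two bonds have to be made: C7-C3 forms and C8-C1 forms. None of the bonds is broken outright. In the drawn structures C7-C9 drops to a single bond, C6-C8 drops to a single bond, and C3-C1 drops to a single bond, while C9-C6 rises to a double bond. The four labelled carbons C8, C6, C9 and C7 come from `[CH2:7]=[CH:9]/[CH:6]=[CH:8]/SC`, where C8 carries the methylthio group. C1 and C3 are one of the two vinyl groups on the carbonyl carbon of `C=CC(=O)[CH:1]=[CH2:3]`. The product `C=CC(=O)[C@H:1]1[CH2:3][CH2:7][CH:9]=[CH:6][C@H:8]1SC` holds a ring of six carbons, with the methylthio group on C8 next to the acyl group on C1.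

At the saddle point the reacting atoms form a ring of six atoms, and its shape is endo, with the carbonyl group s-cis to the reacting C3-C1 double bond. This saddle point and the minima on both sides were optimised at B3LYP-D3(BJ)/def2-SVP; each further level is a single point on those structures.

How high is the barrier, and what is the energy of the reaction? As a convention, barriers are counted from the separated molecules; unless something else is named they are given in electronic energy, in the gas phase, at B3LYP-D3(BJ)/def2-SVP. The optimisation yields a barrier in electronic energy above the separated molecules at B3LYP-D3(BJ)/def2-SVP in the gas phase that comes to 2.6 kcal/mol. For the whole step it comes with a reaction energy of -44.5 kcal/mol in electronic energy between the separate, relaxed molecules of the two sides at B3LYP-D3(BJ)/def2-SVP in the gas phase.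

What happens when only the basis set is exchanged? The single points give a barrier in electronic energy above the separated molecules at B3LYP-D3(BJ)/6-31G(d)//B3LYP-D3(BJ)/def2-SVP in the gas phase that comes to 2.7 kcal/mol. Set against the geometry's own level, in electronic energy in the gas phase, the change from B3LYP-D3(BJ)/def2-SVP to B3LYP-D3(BJ)/6-31G(d)//B3LYP-D3(BJ)/def2-SVP moves the barrier, counted from the separated molecules, by 0.1 kcal/mol, which counts as about the same. Beside that barrier stands a reaction energy of -44.2 kcal/mol in electronic energy between the separate, relaxed molecules of the two sides at B3LYP-D3(BJ)/6-31G(d)//B3LYP-D3(BJ)/def2-SVP in the gas phase.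

What does the remaining level say, which keeps the basis set of the geometry? Here the calculation finds a barrier in electronic energy above the separated molecules at ωB97X-D/def2-SVP//B3LYP-D3(BJ)/def2-SVP in the gas phase that comes to 7.5 kcal/mol. The step then has a reaction energy of -51.8 kcal/mol in electronic energy between the separate, relaxed molecules of the two sides at ωB97X-D/def2-SVP//B3LYP-D3(BJ)/def2-SVP in the gas phase. As for the barrier's shift, in electronic energy in the gas phase, the change from B3LYP-D3(BJ)/def2-SVP to ωB97X-D/def2-SVP//B3LYP-D3(BJ)/def2-SVP raises the barrier, counted from the separated molecules, by 4.9 kcal/mol. Outside that comparison, ωB97M-V/def2-TZVP, which benchmarks usually find more accurate, gives this step a barrier of 10.8 kcal/mol and a reaction energy of -45.2 kcal/mol on the same geometries.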